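On the left of `c1ccc([N-:2][N+:6]#[C:9]C2CC2)cc1.FC(F)(F)[N:7]=[CH2:5]>>FC(F)(F)[N:7]1[C:9](C2CC2)=[N:6][N:2](c2ccccc2)[CH2:5]1`, a phenyl ring sits on N2, a cyclopropyl group on C9 and a trifluoromethyl group on N7, while C5 carries two hydrogens. As drawn, from left to right, this step is a 1,3-dipolar cycloaddition of a nitrile imine to an imine.

One molecule on the left, `[C:9](#[N+:6][N-:2]c1ccccc1)C1CC1`, has an open chain of three atoms, N2, N6 and C9, with N6 in the middle. N2 carries the formal negative charge and N6 the formal positive charge. C9-N6 is drawn as a triple bond. C9 bears no hydrogen, and the cyclopropyl group is its one substituent. The other molecule, `[CH2:5]=[N:7]C(F)(F)F`, is built around the double bond N7-C5, with C5 as a methylene end. All three fluorines stand on the one carbon attached to N7.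

The right side holds a single molecule, `FC(F)(F)[N:7]1[CH2:5][N:2](c2ccccc2)[N:6]=[C:9]1C1CC1`, and it carries no formal charges. Its ring has five atoms. Two bonds are new on this side. C9-N7 forms between the carbon with the cyclopropyl group and the nitrogen with the trifluoromethyl group. N2-C5 forms between the nitrogen with the phenyl ring and the methylene carbon. N7-C5 drops to a single bond. C9-N6 is drawn as a double bond in the product, and it is the one double bond of the ring. No link between two atoms is gone as drawn. N2 and N7 each have three neighbours in the product, and none of the three nitrogens bears a hydrogen.

The two levels differ in how the energy is computed, not in the structures: the geometries are those of B3LYP-D3(BJ)/def2-SVP; a reaction energy is the difference between the separate, relaxed molecules of the two sides; all energies are electronic energies in the gas phase. For this step the calculation gives a reaction energy of -62.6 kcal/mol at B3LYP-D3(BJ)/def2-SVP and of -53.1 kcal/mol at B3LYP-D3(BJ)/def2-TZVP: a shift of +9.5 kcal/mol. Within the class, over 56 counted steps, the median shift is +7.8 kcal/mol and eight of ten fall between +6.6 kcal/mol and +9.8 kcal/mol; among those counted, this step lies inside that span. Given a further step of the class, add 7.8 kcal/mol to its reaction energy at B3LYP-D3(BJ)/def2-SVP to estimate the one at B3LYP-D3(BJ)/def2-TZVP, usually to within 2.0 kcal/mol (how far that span reaches from its median); such a margin covers the move from one level to the other and says nothing of the error left at the second. On this step: -62.6 kcal/mol plus 7.8 kcal/mol gives -54.8 kcal/mol; at B3LYP-D3(BJ)/def2-TZVP the calculation gives -53.1 kcal/mol, a gap of 1.7 kcal/mol, inside the margin; without the median shift the two values lie 9.5 kcal/mol apart.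

How often such an estimate holds was counted on some computed cases of the class; for further cases it may hold less often.

B3LYP-D3(BJ)/def2-TZVP puts this step's reaction energy too high: on the same geometries ωB97M-V/def2-TZVP gives -65.0 kcal/mol.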